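We begin at the reactant end of the path, where every bond is still as drawn, so let us put the whole step on the board: `C=C[N:6]=[N+:1]=[N-:4].c1cc([C:2]#[CH:8])co1>>C=C[n:6]1[n:1][n:4][c:2](-c2ccoc2)[cH:8]1`. As drawn, from left to right, this step is a 1,3-dipolar cycloaddition of an azide to an alkyne.

On the left stand two separate molecules. One of them carries a vinyl group on N6, and N6 is one end of a chain of three nitrogens: N6, then N1 with its formal positive charge, then N4 with its formal negative charge. The other is a furan ring that carries the triple bond C8-C2 through C2, and C8 is the terminal carbon, with one hydrogen on it.

On the right, the chain and the triple bond have become one ring. Let us read it atom by atom: N6, N1, N4, C2, C8, and back to N6. The vinyl group stays on N6, and the furan ring stays on C2. The drawn product has a ring of five atoms, three nitrogens and two carbons, attached to the furan ring. Two bonds form, N6-C8 and N4-C2. Each joins an end of the nitrogen chain to a carbon of the triple bond.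

What we want from the path is where its highest point lies, how high that point stands, and how the two new bonds look along the way. To talk about heights and bonds we need two conventions. What follows is electronic energy at B3LYP-D3(BJ)/def2-SVP in the gas phase, with each barrier counted from the complex of the two partners, wherever nothing else is named. Bond orders are Wiberg bond orders in the IAO basis.

Now we walk forward along the stretch, with our eyes on two pairs of atoms, N6 with C8 and N4 with C2. The point at 24% of the stretch of the path in which the bonds change has an electronic energy at B3LYP-D3(BJ)/def2-SVP in the gas phase of 18.2 kcal/mol above the complex of the two partners, with 2.26 Å for N6-C8 (bond order 0.19), 2.32 Å for N4-C2 (0.19).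

Where does the transition state lie? The transition state comes at 32% of the stretch of the path in which the bonds change.

And how high does it stand? The calculation gives a barrier of 18.9 kcal/mol in electronic energy above the complex of the two partners at B3LYP-D3(BJ)/def2-SVP in the gas phase. Beside it stands a barrier of 23.8 kcal/mol in electronic energy above the complex of the two partners at ωB97M-V/def2-TZVP//B3LYP-D3(BJ)/def2-SVP in the gas phase.

Is this saddle point early or late on the way from the separate partners to the new ring? Early or late is judged here by the bond orders: on average the two forming bonds have come 22% of their way at the transition state (early under 40%, late over 60%), which makes it early; the place on the way, in per cent of the stretch, is a second measure. The path has a single stage.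

We go on along the stretch and return to the same two pairs of atoms, N6 with C8 and N4 with C2. The point at 97% of the stretch of the path in which the bonds change has an electronic energy at B3LYP-D3(BJ)/def2-SVP in the gas phase of 44.7 kcal/mol below the complex of the two partners, with 1.50 Å for N6-C8 (bond order 1.13), 1.43 Å for N4-C2 (1.20).

At 97% of that stretch the path is not yet at its end: the energy there lies 22.2 kcal/mol above the minimum at the product end of the path. For the path as a whole we have a reaction energy of -66.9 kcal/mol in electronic energy between the minima at the two ends of the path at B3LYP-D3(BJ)/def2-SVP in the gas phase.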